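`C[C:9](C)(/[CH:3]=[CH:2]/c1cc(F)cc(F)c1)[S:4][C:5]#[N:7]`

Let me start from what is drawn. C9 carries two methyl groups and S4, the sulfur of the thiocyanate group. C9 is also bonded to C3, and C3 is joined by a double bond to C2. C2 carries a hydrogen and a phenyl ring with two fluorine atoms. C5 is bonded to S4 and, by a triple bond, to N7.

I write the step down: `C[C:9](C)(/[CH:3]=[CH:2]/c1cc(F)cc(F)c1)[S:4][C:5]#[N:7]>>C[C:9](C)=[CH:3][C@H:2](c1cc(F)cc(F)c1)[N:7]=[C:5]=[S:4]`.

As drawn, from left to right, this step is a [3,3]-sigmatropic rearrangement of an allylic cyanate or thiocyanate to an isocyanate or isothiocyanate.

Now I go through the bonds one at a time. N7-C2 forms. S4-C9 breaks. C9-C3 rises to a double bond. C3-C2 drops to a single bond. C5-S4 rises to a double bond. N7-C5 drops to a double bond. So the nitrogen ends up on the carbon that bears the aryl ring.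

At the saddle point the reacting atoms form a ring of six atoms. The saddle point and the minima on both sides were optimised at B3LYP-D3(BJ)/def2-SVP. Every other level I meet is a single point on those geometries.

Two questions are open. How high is the barrier at this saddle point? And how far does the number differ from level to level? I want the reaction energy each time as well.

Here the level is B3LYP-D3(BJ)/def2-SVP in the gas phase, energies are told in electronic energy and a barrier is measured from the reactant at its lowest located minimum, save where something else is named.

I begin with the geometry's own level, where the calculation finds a 14.6 kcal/mol barrier at B3LYP-D3(BJ)/def2-SVP in the gas phase, in electronic energy, above the reactant at its lowest located minimum. For the overall step I note a -7.9 kcal/mol reaction energy at B3LYP-D3(BJ)/def2-SVP in the gas phase, in electronic energy, between the reactant and the product, each at its lowest located minimum.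

Now I take the dispersion term off. The climb comes out as a 16.1 kcal/mol barrier at B3LYP/def2-SVP//B3LYP-D3(BJ)/def2-SVP in the gas phase, in electronic energy, above the reactant at its lowest located minimum. The step itself stands at a -9.8 kcal/mol reaction energy at B3LYP/def2-SVP//B3LYP-D3(BJ)/def2-SVP in the gas phase, in electronic energy, between the reactant and the product, each at its lowest located minimum. At B3LYP-D3(BJ)/def2-SVP, in electronic energy, the D3(BJ) dispersion term lowers the barrier, counted from the reactant at its lowest located minimum, by 1.5 kcal/mol.

I move to another name, with the smaller of its two basis sets in hand. The computed climb is a 22.6 kcal/mol barrier at M06-2X/6-31G(d)//B3LYP-D3(BJ)/def2-SVP in the gas phase, in electronic energy, above the reactant at its lowest located minimum. Beside it I write a -4.0 kcal/mol reaction energy at M06-2X/6-31G(d)//B3LYP-D3(BJ)/def2-SVP in the gas phase, in electronic energy, between the reactant and the product, each at its lowest located minimum. With B3LYP-D3(BJ)/def2-SVP as the reference, M06-2X/6-31G(d)//B3LYP-D3(BJ)/def2-SVP gives a barrier, counted from the reactant at its lowest located minimum, that is 8.0 kcal/mol higher, in electronic energy in the gas phase.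

I keep that name and change the basis set. Now I have a 22.6 kcal/mol barrier at M06-2X/6-311+G(d,p)//B3LYP-D3(BJ)/def2-SVP in the gas phase, in electronic energy, above the reactant at its lowest located minimum. The step comes to a -2.9 kcal/mol reaction energy at M06-2X/6-311+G(d,p)//B3LYP-D3(BJ)/def2-SVP in the gas phase, in electronic energy, between the reactant and the product, each at its lowest located minimum. With B3LYP-D3(BJ)/def2-SVP as the reference, M06-2X/6-311+G(d,p)//B3LYP-D3(BJ)/def2-SVP gives a barrier, counted from the reactant at its lowest located minimum, that is 8.0 kcal/mol higher, in electronic energy in the gas phase.

One name remains. Its single point yields a 22.4 kcal/mol barrier at ωB97X-D/def2-TZVP//B3LYP-D3(BJ)/def2-SVP in the gas phase, in electronic energy, above the reactant at its lowest located minimum. For the step I write down a -5.1 kcal/mol reaction energy at ωB97X-D/def2-TZVP//B3LYP-D3(BJ)/def2-SVP in the gas phase, in electronic energy, between the reactant and the product, each at its lowest located minimum. With B3LYP-D3(BJ)/def2-SVP as the reference, ωB97X-D/def2-TZVP//B3LYP-D3(BJ)/def2-SVP gives a barrier, counted from the reactant at its lowest located minimum, that is 7.8 kcal/mol higher, in electronic energy in the gas phase.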